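`CS[c:4]1o[cH:5][cH:2][cH:8]1.C1CC1[CH:6]=[O:9]>>CS[C@:4]12O[C@H:5]([CH:2]=[CH:8]1)[C@@H:6](C1CC1)[O:9]2`

`CO[c:4]1o[cH:5][cH:2][cH:8]1.C1CC1[CH:6]=[O:9]>>CO[C@:4]12O[C@H:5]([CH:2]=[CH:8]1)[C@@H:6](C1CC1)[O:9]2`

Each of the two reactions drawn here, read from left to right, is a hetero-Diels-Alder reaction of a diene with a heterodienophile.

In the methylthio member and the methoxy member alike, the heterodienophile is the same aldehyde: its carbon C6 carries a cyclopropyl ring and a double bond to O9. The diene is a furan ring in both, with the ring oxygen between C4 and C5, and with C2 and C8 completing the ring. As drawn, the double bonds of this ring are C5-C2 and C8-C4. Two new bonds form in each reaction: C5-C6 and C4-O9. No bond breaks. C5-C2, C8-C4 and C6-O9 each drops to a single bond, and C2-C8 rises to a double bond. The one group that is changed stands on C4: a methylthio group, bound through sulfur, in the methylthio member, and a methoxy group, bound through oxygen, in the methoxy member. It therefore sits directly on an atom that gains a bond. Each product is a bridged bicycle with C4 and C5 as bridgeheads. Three bridges link them: the ring oxygen, the two alkene carbons C8 and C2, and the pair O9 and C6. In the product, C4 is bonded to the changed group, the ring oxygen, O9 and C8.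

All barriers here are electronic energies from one level, B3LYP-D3(BJ)/def2-SVP; a gap is called only where it is larger than 1.0 kcal/mol; no structure is optimised anew in the solvent model: the geometries are the gas-phase ones; both members' barriers are counted from the separated molecules. The methylthio member's barrier stands at 22.5 kcal/mol and the methoxy member's at 17.1 kcal/mol in the gas phase; the methoxy member's is the lower by 5.4 kcal/mol. The methylthio member comes to a barrier of 22.6 kcal/mol in a conductor-like polarizable continuum model of toluene, the methoxy member to one of 17.6 kcal/mol; between the two lies a gap of 5.0 kcal/mol, the methoxy member being the lower. Going from the gas phase to the conductor-like model of toluene, the barrier of the methylthio member moves by +0.1 kcal/mol, that of the methoxy member by +0.5 kcal/mol: the gap (the methoxy member's barrier less the methylthio member's) goes from -5.4 kcal/mol to -5.0 kcal/mol and so moves by 0.4 kcal/mol. Across 507 counted pairs of 515 reactions in this class, a barrier's move has a median size of 0.5 kcal/mol, a gap's move one of 0.3 kcal/mol, and eight of ten gaps move by no more than 0.7 kcal/mol; counted over the 355 pairs whose gap is called in the gas phase: the same order in the conductor-like model of toluene in 337, the other order in none, too close to call in 18; the count takes in this pair too. Turning to a further pair of the class, the gap in the conductor-like model of toluene is usually found within 0.7 kcal/mol of the gap in the gas phase; against a gap's 0.3 kcal/mol, a barrier's own median move is 0.5 kcal/mol: more, but not twice as much; the 0.7 kcal/mol comes from the spread of the gaps' moves and says nothing of the error of the continuum model. This pair's own move of the gap, 0.4 kcal/mol, lies within the 0.7 kcal/mol that covers eight cases of ten; the order of the two holds, with the methoxy member the lower in the gas phase as in the conductor-like model of toluene.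

How often such an estimate holds was counted on some computed cases of the class; for further cases it may hold less often.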